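`CC[C:3](C)=[N+:8]=[N-:4].COC[N:1]=[CH2:6]`

An ethyl and a methyl group sit on the diazo carbon C3, and a methoxymethyl group sits on the imine nitrogen N1, in the reaction drawn as `CC[C:3](C)=[N+:8]=[N-:4].COC[N:1]=[CH2:6]>>CC[C@:3]1(C)[N:8]=[N:4][N:1](COC)[CH2:6]1`. As drawn, from left to right, this step is a 1,3-dipolar cycloaddition of a diazo compound to an imine.

The diazo compound `CC[C:3](C)=[N+:8]=[N-:4]` is a chain of three atoms, C3, N8 and N4, with the formal positive charge on the central nitrogen N8 and the formal negative charge on the terminal nitrogen N4. C3 carries no hydrogen: its two substituents are the ethyl and methyl groups, and a double bond joins it to N8, as a double bond joins N8 to N4. The imine `[CH2:6]=[N:1]COC` has a double bond between N1 and the methylene carbon C6, which bears two hydrogens and no substituent. The methoxymethyl group is attached to N1 through its own methylene carbon, and that carbon separates the ether oxygen from N1.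

Two bonds form in this step. C3-C6 joins the substituted carbon of the diazo compound to the methylene end of the imine, and N4-N1 joins the terminal nitrogen of the diazo compound to the imine nitrogen. C3-N8 drops to a single bond, and C6-N1 drops to a single bond. N8-N4 is drawn as a double bond on both sides of the arrow.

The product `CC[C@@:3]1(C)[CH2:6][N:1](COC)[N:4]=[N:8]1` holds a new five-membered ring of C3, N8, N4, N1 and C6, and it carries no formal charge. C3 now bears four different groups, the ethyl group, the methyl group, N8 and C6, and is drawn with one configuration.

On geometries from B3LYP-D3(BJ)/def2-SVP throughout: electronic energies in the gas phase, with barriers from the separated molecules. At B3LYP-D3(BJ)/def2-SVP this step's barrier is 7.1 kcal/mol, at B3LYP-D3(BJ)/def2-TZVP 10.0 kcal/mol: a move by +2.9 kcal/mol. Over 61 steps of the class, computed alike, that change has a median of +3.3 kcal/mol; its middle eight tenths run from +2.3 kcal/mol to +4.9 kcal/mol: this step lies inside that span. A next step of this class computed alike: its barrier at B3LYP-D3(BJ)/def2-SVP plus the class's median, give or take 1.6 kcal/mol, is what to expect at B3LYP-D3(BJ)/def2-TZVP: it held in eight of ten or more of these steps. For this step too the sum came within the allowance: 10.4 kcal/mol, 0.4 kcal/mol from its barrier at B3LYP-D3(BJ)/def2-TZVP; taken as it is, the barrier at B3LYP-D3(BJ)/def2-SVP misses that at B3LYP-D3(BJ)/def2-TZVP by 2.9 kcal/mol; this step is one of the 61 steps counted.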